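Here is the problem as it is set. We are given the step `CC(=O)[C:2](C)(C)[N:3](O)[N:8]=O>>CC(=O)[C:2](C)(C)/[N+:8]([O-])=[N:3]/O`, and we are asked how high the barrier stands above the reactant and what kind of transition state it has, by position.

The saddle point and the energies are the RGD1 data set's: electronic energies at B3LYP-D3/TZVP in the gas phase, each side as the set optimised it. The set assigned the saddle point to this reaction with a trained classifier and reports no path followed from it at a DFT level. Bond orders (Wiberg, IAO basis) and IAO charges are ours, at B3LYP-D3(BJ)/def2-SVP on the set's geometries.

We begin by reading the two drawings side by side. In the reactant C2 carries two methyl groups and an acetyl group, and it is bonded to N3, the nitrogen that bears the hydroxyl group. In the product C2 is bonded to N8, the former nitroso nitrogen. So C2-N3 breaks and C2-N8 forms, and nothing else is redrawn except that the bond between the nitrogens becomes double and the nitroso N=O drops to a single bond, leaving a formal positive charge on N8 and a negative one on its oxygen. C2, N3 and N8 make a ring of three atoms at the saddle point.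

How costly should this be? The forecaster reasoned that a carbon bound to two nitrogens at once would be bound weakly to each. It thought the two methyl groups would help a cation-like C2, and it thought the acetyl group would partly cancel that help. The forecaster expected a symmetric bridge with both contacts stretched, and it expected the breaking bond to be the shorter one.

Now we take the geometry. The saddle point shows C2-N8 at 2.20 Å and C2-N3 at 2.30 Å at the transition state. The guess that the breaking bond would be the shorter one did not hold. On the forming bond: the forecast of 2.08 Å for C2-N8 was 0.12 Å too short, which counts as a hit. On the breaking bond: the forecast of 1.98 Å for C2-N3 was 0.32 Å too short.

Next we ask how far the bonding has changed. On the average: the two forming and breaking bonds have made 50% of their change in bond order on average. On the position, the saddle point is central.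

Then we come to the energies. For the climb the calculation gives a 40.9 kcal/mol barrier above the reactant. On that height: the blind forecast of 42.0 kcal/mol for the barrier was 1.1 kcal/mol too high, which counts as a hit. For the balance of the two sides the calculation gives a reaction energy that comes to -2.5 kcal/mol. For the way back it gives a reverse barrier above the product that comes to 43.4 kcal/mol.

In short: a barrier of 40.9 kcal/mol above the reactant at B3LYP-D3/TZVP; a central transition state.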